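Which bonds have to be made and broken on the way across `COC(=O)[c:10]1[n:4][n:1][cH:7][n:11][n:6]1.c1cncc([C:8]#[CH:5])c1>>COC(=O)[C@@:10]12[N:4]=[N:1][C@@H:7]([N:11]=[N:6]1)[CH:5]=[C:8]2c1cccnc1`?

The step drawn here, read from left to right, is a Diels-Alder reaction of an azine with an alkyne.

Two bonds form: C10-C8 and C7-C5. No bond breaks in the drawing; every other change is a change of bond order. Now to the molecules that carry these atoms. The azine `COC(=O)[c:10]1[n:4][n:1][cH:7][n:11][n:6]1` is a six-membered ring of four nitrogens and two carbons. Its carbons, C10 and C7, stand opposite each other: C10 has N4 and N6 as ring neighbours, and C7 has N1 and N11. C10 carries a methyl ester group and C7 carries a hydrogen. The alkyne `[CH:5]#[C:8]c1cccnc1` has a terminal triple bond, C8-C5. C5 carries a hydrogen, and C8 carries a pyridine ring, attached at a ring carbon separated from the ring nitrogen by one carbon. In the product `COC(=O)[C@:10]12[N:4]=[N:1][C@H:7]([CH:5]=[C:8]1c1cccnc1)[N:11]=[N:6]2`, C10-N4, C10-N6, C7-N1 and C7-N11 each drop to a single bond. N4-N1 and N6-N11 each rise to a double bond, and C8-C5 drops to a double bond. C10 and C7 are now linked by three bridges of two atoms each: N4-N1, N6-N11 and C8-C5. Any two of these bridges close a six-membered ring with C10 and C7.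

A solvent model enters by single points alone, on the geometries optimised in the gas phase; the level is B3LYP-D3(BJ)/def2-SVP throughout, and the kind of energy is electronic; each barrier stands above the separated molecules.

This step has a barrier of 7.4 kcal/mol in a conductor-like polarizable continuum model of acetonitrile and one of 9.1 kcal/mol in the SMD (solvation model based on density) continuum model of acetonitrile: a change of +1.7 kcal/mol.

Across the 57 steps counted in this class, this change of model moves the barrier by +2.0 kcal/mol in the median; +1.4 kcal/mol to +2.5 kcal/mol covers eight of ten steps; this step, itself counted, lies within that span.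

With a further step of the class in view, the barrier in the conductor-like model of acetonitrile plus 2.0 kcal/mol serves as the estimate of the one in the SMD model of acetonitrile; the margin on that is 0.6 kcal/mol (so far does the span reach from its median); no error of a continuum model is in that margin, only the spread of the shift.

With this step's own numbers the rule reads 7.4 kcal/mol plus 2.0 kcal/mol, or 9.4 kcal/mol; the barrier computed in the SMD model of acetonitrile is 9.1 kcal/mol, a distance of 0.3 kcal/mol, inside the margin; the barrier in the conductor-like model of acetonitrile, left as it is, lies 1.7 kcal/mol from the value computed in the SMD model of acetonitrile. On the same geometries the more reliable ωB97M-V/def2-TZVP puts this step's gas-phase barrier 7.5 kcal/mol higher than B3LYP-D3(BJ)/def2-SVP does.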